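`CC[C@H:8](COC(C)=O)[C:4](=O)[N:7]=[N+:5]=[N-:3]>>CC[C@H:8](COC(C)=O)[N:7]=[C:4]=O.[N:5]#[N:3]`

`CC[C@@H:8](C(C)C)[C:4](=O)[N:7]=[N+:5]=[N-:3]>>CC[C@@H:8](C(C)C)[N:7]=[C:4]=O.[N:5]#[N:3]`

Each of the two reactions drawn here, read from left to right, is a Curtius rearrangement.

What stays the same in both reactions is the working end of the molecule: an acyl azide, with the carbonyl carbon C4 joined to C8 on one side and to the azide chain N7, N5, N3 on the other. C8 is a stereocentre, and in the acetoxymethyl member and the isopropyl member alike it carries a hydrogen and an ethyl group. The bond changes are shared as well. C8-N7 forms, C8-C4 breaks and N7-N5 breaks. C4-N7 rises to a double bond, and C4 keeps its oxygen. N5 and N3 leave as a molecule of dinitrogen. Each member therefore gives two products: dinitrogen and an isocyanate, in which C8 now holds N7, and N7 and the oxygen sit on either side of C4.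

The one group that differs is the remaining substituent on C8, the very atom that gains a bond to N7 and loses its bond to C4. In the acetoxymethyl member it is a methylene carbon carrying the oxygen of an acetate ester. In the isopropyl member it is a carbon bearing two methyl groups. As drawn, this group comes through unchanged into the isocyanate.

Which barrier is the lower is said only for gaps over 1.0 kcal/mol; both members' barriers are counted from the reactant at its lowest located minimum; one set of geometries, from B3LYP-D3(BJ)/def2-SVP, serves both levels; every barrier below is an electronic energy in the gas phase.

At M06-2X/def2-TZVP the barrier is 31.1 kcal/mol for the acetoxymethyl member and 29.1 kcal/mol for the isopropyl member: the isopropyl member has the lower barrier, by 2.0 kcal/mol.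

The barriers at ωB97M-V/def2-TZVP are 27.2 kcal/mol for the acetoxymethyl member and 25.5 kcal/mol for the isopropyl member; between the two lies a gap of 1.7 kcal/mol, the isopropyl member being the lower.

The change from M06-2X/def2-TZVP to ωB97M-V/def2-TZVP moves the acetoxymethyl member's barrier by -3.9 kcal/mol and the isopropyl member's by -3.6 kcal/mol; taken as the isopropyl member's barrier less the acetoxymethyl member's, the gap is -2.0 kcal/mol at M06-2X/def2-TZVP and -1.7 kcal/mol at ωB97M-V/def2-TZVP, a move of 0.3 kcal/mol.

Across 238 counted pairs of 183 reactions in this class, the same change of level moves a barrier by 3.9 kcal/mol in the median and a pair's gap by 0.1 kcal/mol, sizes without sign; eight of ten gaps move by 0.4 kcal/mol or less; taken over the 87 pairs whose gap is called at M06-2X/def2-TZVP: the same order at ωB97M-V/def2-TZVP in 78, the other order in none, too close to call in 9; this pair is one of those counted.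

Turning to a further pair of the class, the gap at ωB97M-V/def2-TZVP is usually found within 0.4 kcal/mol of the gap at M06-2X/def2-TZVP; the barriers themselves move at least twice as far: 3.9 kcal/mol in the median against 0.1 kcal/mol; how true either level is lies outside these numbers.

This pair's gap moves by 0.3 kcal/mol, within the allowance of 0.4 kcal/mol; the order of the two holds, with the isopropyl member the lower at M06-2X/def2-TZVP as at ωB97M-V/def2-TZVP.

How often such an estimate holds was counted on some computed cases of the class; for further cases it may hold less often.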